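`[H]\[O+:5]=[C-:4]/[CH:7]=[C:9](N)\[C:2](C)=[N:1]\N`

The forecaster thought first of C4, the carbon that carries the protonated oxygen O5 and a formal negative charge in the open chain `[H]\[O+:5]=[C-:4]/[CH:7]=[C:9](N)\[C:2](C)=[N:1]\N`. The forecaster pictured this carbon as a carbene centre that would take up an electron pair eagerly. It reasoned that donation from O5 would quench this appetite only in part.

What would attack that carbon? The forecaster reasoned that the lone pair on N1 would do so, and it thought that the amino group on N1 should make this nitrogen a nucleophile. As drawn, N1 and C4 stand at the two ends of a chain of five atoms that runs through C2, C9 and C7. So a five-membered ring closes when N1-C4 forms, and the result is `C[c:2]1[n:1](N)[c:4]([OH:5])[cH:7][c:9]1N`.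

How high should the climb be? The forecaster argued that the chain would already keep the two ends near each other, so that only bending would be needed. It reasoned that so reactive a carbon and an aromatic product should give a very large driving force. The forecaster expected the two amino groups to feed electron density into the chain and to assist the attack. It thought that the partial loss of donation from O5 and the bending of the chain would cost something. On balance the forecaster expected a low barrier.

Where on the path should the saddle point lie? The forecaster reasoned that a strong driving force and a reactive carbon should put it early. It expected the new bond to be still long there, and it expected the geometry to look like the open chain.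

Now to the geometry of the saddle point. The calculation gives N1-C4 measuring 2.57 Å at the transition state, and the closed ring has N1-C4 measuring 1.37 Å at the product end of the path. As for the course of the closure, the path runs in one stage.

How far have the bonds changed at that point? A word on the quantities: the charges are IAO charges and the bond orders are of Wiberg's kind, in the IAO basis, at B3LYP-D3(BJ)/def2-SVP. The calculation finds N1-C4 with a bond order of 0.12 at the transition state, and N1-C4 has covered 8% of the way to its product bond order. Around the chain it finds C4-O5 with a bond order of 1.43, N1-C2 with a bond order of 1.71 and C9-C7 with a bond order of 1.62. The link between the two double bonds appears as C2-C9 with a bond order of 1.06.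

What do the charges on the two ends say? The calculation puts -0.02 e on C4 at the reactant end of the path and -0.15 e on N1. At the saddle point it puts 0.04 e on C4 at the transition state and -0.16 e on N1.

The question of energy comes next, and it needs a convention: what follows is electronic energy at ωB97M-V/def2-TZVP on geometries from B3LYP-D3(BJ)/def2-SVP in the gas phase wherever nothing else is named, with each barrier counted from the minimum at the reactant end of the path. The calculation gives a barrier of 3.1 kcal/mol in electronic energy above the minimum at the reactant end of the path at ωB97M-V/def2-TZVP//B3LYP-D3(BJ)/def2-SVP in the gas phase. Other functionals were tried as a check: on this one geometry the barrier in electronic energy above the minimum at the reactant end of the path in the gas phase comes to 3.6 kcal/mol at B3LYP-D3(BJ)/def2-SVP, 3.4 kcal/mol at M06-2X/def2-TZVP and 3.1 kcal/mol at ωB97M-V/def2-TZVP. For the closure as a whole the calculation gives a reaction energy of -64.1 kcal/mol in electronic energy between the minima at the two ends of the path at ωB97M-V/def2-TZVP//B3LYP-D3(BJ)/def2-SVP in the gas phase.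

The verdicts can be taken item by item. On the height of the climb: the blind forecast of 7.0 kcal/mol for the barrier in electronic energy above the minimum at the reactant end of the path at ωB97M-V/def2-TZVP//B3LYP-D3(BJ)/def2-SVP in the gas phase came out 3.9 kcal/mol too high. On the length of the new bond: the blind forecast of 2.25 Å for N1-C4 at the transition state came out 0.32 Å too short. On the place of the saddle point along the path: the blind forecast that the transition state would be early holds: this is an early transition state.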